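Which groups sit on the atoms that react? The drawing settles that much before anything else is asked: `CO[C@H:3]1[C:6](=O)[CH:7]=[C:5]1OC(C)=O>>CO/[CH:3]=[C:5](/OC(C)=O)[CH:7]=[C:6]=O`. On the left stands a four-membered ring. Its atoms are C3, C6, C7 and C5, in that order around the ring. C3 carries a methoxy group and one hydrogen. Its neighbour C6 is a carbonyl carbon, C7 carries one hydrogen, and C5, the other neighbour of C3, carries an acetoxy group. C7 and C5 are joined by the ring's double bond. On the right the ring is gone: a chain runs from C3 through C5 and C7 to C6 and on to its oxygen. The methoxy group is still on C3 and the acetoxy group is still on C5.

The step drawn here, read from left to right, is an electrocyclic ring opening of a cyclobutenone to a vinylketene.

What must change to turn the left structure into the right one? Four bonds are involved, and the drawing names each of them. C6-C3 breaks. C6-C7 rises to a double bond. C5-C3 rises to a double bond. C7-C5 drops to a single bond. This is bookkeeping. It says what must happen, and it leaves open how hard that is, where on the path the top lies, and whether the path pauses on the way. Those are three questions, and a sceptic wants each one answered by a number and not by a feeling.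

What could be said from the structures alone? The forecaster reasoned that the rotation at C3 should decide the height. The methoxy group was thought to be a strong donor that would rather turn outward, away from the ketene. The forecaster inferred from the drawn double bond that this group would have to swing inward, toward the ketene arm. That sense of rotation should push the barrier above that of the parent ring without substituents. The acetoxy group on C5 would stay where it is and should add little. A step expected to be mildly downhill should reach its transition state roughly midway between the two ends. The forecaster reasoned that a single bond cleavage and a single synchronous shift of electrons would leave room for no intermediate, so the path should run in one stage.

Now to the calculation. Before any energy can mean anything, its terms must be fixed. Barriers are counted from the minimum at the reactant end of the path; unless something else is named they are given in electronic energy, in the gas phase, at B3LYP-D3(BJ)/def2-SVP. By bond order is meant the Wiberg bond order in the IAO basis.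

The bond to watch is C6-C3, the one that has to go. Where does it stand near the beginning?

2% into the stretch of the path in which the bonds change, the electronic energy at B3LYP-D3(BJ)/def2-SVP in the gas phase stands at 12.2 kcal/mol above the minimum at the reactant end of the path; C6-C3 is 1.67 Å long (bond order 0.83).

Next, the same bond on the way to the top. At what point of the stretch does it reach the middle of its change? C6-C3 is half changed at 48% of the stretch of the path in which the bonds change. And where does the top of the path lie in that stretch? The transition state lies at 55% of that stretch. The blind forecast that the transition state would be central holds: judged by how far the bond changes have come, the transition state is central.

How high is that top? The calculation gives a barrier of 30.2 kcal/mol in electronic energy above the minimum at the reactant end of the path at B3LYP-D3(BJ)/def2-SVP in the gas phase. Beside it stands a barrier of 34.8 kcal/mol in electronic energy above the minimum at the reactant end of the path at ωB97M-V/def2-TZVP//B3LYP-D3(BJ)/def2-SVP in the gas phase. On the height, the blind forecast of 31.0 kcal/mol for the barrier in electronic energy above the minimum at the reactant end of the path at B3LYP-D3(BJ)/def2-SVP in the gas phase came out 0.8 kcal/mol too high, which counts as a hit.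

That leaves the other side of the top. How much of C6-C3 remains there? 76% into the stretch of the path in which the bonds change, the electronic energy at B3LYP-D3(BJ)/def2-SVP in the gas phase stands at 26.6 kcal/mol above the minimum at the reactant end of the path; C6-C3 is 2.34 Å long (bond order 0.21). The point at 76% of that stretch is not the path's end: its energy stands 28.7 kcal/mol above the minimum at the product end of the path. The step has a reaction energy in electronic energy between the minima at the two ends of the path at B3LYP-D3(BJ)/def2-SVP in the gas phase that comes to -2.1 kcal/mol.

Did the path stop anywhere on the way? The blind forecast that the path would run in one stage holds: the path has a single stage.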